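Question: how high is the barrier of the step `O=[C:3]=[CH:9]Br.FC(F)(F)c1cccc([CH:6]=[O:2])c1>>O=[C:3]1[C@H:9](Br)[C@@H:6](c2cccc(C(F)(F)F)c2)[O:2]1` at each of four levels of theory, with the geometries kept from a single optimisation?

Answer: two bonds have to be made, and C9-C6 forms while C3-O2 forms. Two further bonds are drawn double on the left and single on the right: C9-C3 drops to a single bond, and C6-O2 drops to a single bond. On the left, C3 carries double bonds to its own oxygen and to C9, and C9 carries the bromine and a hydrogen. C6 is the aldehyde carbon, bonded to a hydrogen and to the aryl ring that bears the trifluoromethyl group, and it is double-bonded to O2. On the right, C3, C9, C6 and O2 make up a four-membered ring, C3 keeps its outer oxygen, and C9 and C6 are stereocentres. The step drawn here, read from left to right, is a [2+2] cycloaddition of a ketene with a carbonyl compound to a beta-lactone.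

The saddle point and the minima on both sides were optimised at B3LYP-D3(BJ)/def2-SVP in the gas phase, and each of the other levels is a single point on those geometries. What barrier does each level give, what reaction energy goes with it, and how far does each barrier lie from that of the geometry's own level? Energies are given in electronic energy at B3LYP-D3(BJ)/def2-SVP in the gas phase, unless something else is named, and a barrier is counted from the separated molecules.

Starting from the separated molecules, the climb to the saddle point comes out as an 11.5 kcal/mol barrier in electronic energy above the separated molecules at B3LYP-D3(BJ)/def2-SVP in the gas phase. For the whole step the calculation has a reaction energy of -31.7 kcal/mol in electronic energy between the separate, relaxed molecules of the two sides at B3LYP-D3(BJ)/def2-SVP in the gas phase.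

Next comes B3LYP-D3(BJ)/def2-TZVP, which keeps the same functional and takes another basis set. The climb now stands at a 14.0 kcal/mol barrier in electronic energy above the separated molecules at B3LYP-D3(BJ)/def2-TZVP//B3LYP-D3(BJ)/def2-SVP in the gas phase. The whole step comes to a reaction energy of -26.6 kcal/mol in electronic energy between the separate, relaxed molecules of the two sides at B3LYP-D3(BJ)/def2-TZVP//B3LYP-D3(BJ)/def2-SVP in the gas phase. As for the shift, going from B3LYP-D3(BJ)/def2-SVP to B3LYP-D3(BJ)/def2-TZVP//B3LYP-D3(BJ)/def2-SVP, in electronic energy in the gas phase, raises the barrier, counted from the separated molecules, by 2.5 kcal/mol.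

The third level, M06-2X/6-31G(d), brings another functional and a third basis set. Its single point places the saddle point at a 15.7 kcal/mol barrier in electronic energy above the separated molecules at M06-2X/6-31G(d)//B3LYP-D3(BJ)/def2-SVP in the gas phase. For the whole step it has a reaction energy of -36.9 kcal/mol in electronic energy between the separate, relaxed molecules of the two sides at M06-2X/6-31G(d)//B3LYP-D3(BJ)/def2-SVP in the gas phase. Measured from the starting level, going from B3LYP-D3(BJ)/def2-SVP to M06-2X/6-31G(d)//B3LYP-D3(BJ)/def2-SVP, in electronic energy in the gas phase, raises the barrier, counted from the separated molecules, by 4.2 kcal/mol.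

What remains is M06-2X/def2-TZVP, which pairs the functional of the third level with the basis set of the second. The saddle point here stands at an 18.3 kcal/mol barrier in electronic energy above the separated molecules at M06-2X/def2-TZVP//B3LYP-D3(BJ)/def2-SVP in the gas phase. The whole step comes to a reaction energy of -31.6 kcal/mol in electronic energy between the separate, relaxed molecules of the two sides at M06-2X/def2-TZVP//B3LYP-D3(BJ)/def2-SVP in the gas phase. Measured in the same way, going from B3LYP-D3(BJ)/def2-SVP to M06-2X/def2-TZVP//B3LYP-D3(BJ)/def2-SVP, in electronic energy in the gas phase, raises the barrier, counted from the separated molecules, by 6.8 kcal/mol.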